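Which bonds have to be made and broken in `Fc1ccc[n:8][c:4]1[N:7]=[N+:1]=[N-:5]>>Fc1ccc[n:8]2[n:5][n:1][n:7][c:4]12`, and how does this step stand in its class? The step drawn here, read from left to right, is an azide-tetrazole ring closure. N8-N5 has to be made: it is the one new bond on the product side, and no bond is gone from it. The reactant is a pyridine ring with fluorine and an azide group on adjacent carbons. The azide group is attached to C4 through N7, and its chain runs N7, N1, N5, drawn with two double bonds, a formal positive charge on the central N1 and a formal negative charge on the terminal N5. C4 stands between the ring nitrogen N8 and the carbon that carries the fluorine. N8 has two neighbours in the ring and no substituent, while N5 has N1 as its sole neighbour. The product is a fused bicycle drawn without formal charges: a six-membered ring shares two atoms with a five-membered ring of four nitrogens and one carbon. The shared atoms are C4 and N8, and N8 now has three neighbours. Within the new ring, N5 lies between N8 and N1, and N7 lies between N1 and C4. C4-N7, drawn single in the azide group, and N1-N5, drawn double there, both stand in this new ring. One set of geometries, optimised at B3LYP-D3(BJ)/def2-SVP, serves both levels; the energies are electronic, in the gas phase; by reaction energy is meant the difference between the reactant and the product, each at its lowest located minimum. This step's reaction energy reads -1.1 kcal/mol at M06-2X/def2-TZVP and -3.5 kcal/mol at ωB97M-V/def2-TZVP: a shift of -2.4 kcal/mol. Among the 401 steps counted for this class, the shift has a median of -2.4 kcal/mol, eight of ten from -2.9 kcal/mol to -2.2 kcal/mol; this step, one of those counted, lies inside that span. On a further step of the class, take 2.4 kcal/mol off its reaction energy at M06-2X/def2-TZVP to estimate the one at ωB97M-V/def2-TZVP, give or take 0.5 kcal/mol, that span's farthest reach from its median; it is the shift's spread that the margin measures: how near either level comes to the true value is another matter. Worked on this step, -1.1 kcal/mol less 2.4 kcal/mol makes -3.5 kcal/mol: the value at ωB97M-V/def2-TZVP, to the tenth.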